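Bonds to make and break in `COC(=O)C[C:2]1=[CH:6][CH:1]=[CH:3][C@:9]1(C)[C:7](=O)OC>>COC(=O)C[C:2]1=[C:9](C)[C@@H:3]([C:7](=O)OC)[CH:1]=[CH:6]1`: C7-C3 has to form and C7-C9 has to break. Those are the only two bonds that appear or vanish; everything else is a change of bond order inside the ring.

Start with the reactant, `COC(=O)C[C:2]1=[CH:6][CH:1]=[CH:3][C@:9]1(C)[C:7](=O)OC`. It is a substituted cyclopentadiene with five carbons in the ring. C9 is the one saturated ring carbon, and it carries a methyl group and an ester group attached through C7, the carbonyl carbon. C9 is joined to C2 and to C3. C2 carries the side chain, a methylene with a second ester group on it, and no bond in that chain changes. The ring double bonds are C6-C2 and C3-C1.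

So the whole ester group travels, attached through C7, from C9 to the adjacent ring atom C3. Now the bookkeeping. C3 takes on C7 and has room for it only by giving up a double bond, so C3-C1 drops to a single bond. C9 gives up C7 and needs a replacement for that bond, so C9-C2 rises to a double bond. That takes C2 out of its old double bond: C6-C2 drops to a single bond, and C1-C6 rises to a double bond.

The product is `COC(=O)C[C:2]1=[C:9](C)[C@@H:3]([C:7](=O)OC)[CH:1]=[CH:6]1`. The ring still has five carbons and two double bonds, in new places. C3 is now the saturated ring carbon, with its hydrogen and the ester group, and C9 keeps its methyl group as a double-bond carbon. Each side has one stereocentre: C9 in the reactant, C3 in the product.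

How high is the barrier for this shift?

Each number in a solvent rests on single points at the gas-phase geometries, in electronic energy at B3LYP-D3(BJ)/def2-SVP, and is set against the gas phase; the barrier is counted from the minimum at the reactant end of the path; up to 0.5 kcal/mol counts as about the same. The calculation gives the shift of C7 a barrier of 27.6 kcal/mol in the gas phase. For acetonitrile, the conductor-like model raises the barrier by 0.3 kcal/mol; SMD raises it by 0.2 kcal/mol: both count as about the same as in the gas phase. For toluene, the conductor-like model raises the barrier by 0.1 kcal/mol; SMD lowers it by 0.1 kcal/mol: both count as about the same as in the gas phase. Acetonitrile and toluene leave the barrier about where the other does, 0.2 kcal/mol apart, both in the conductor-like model. By charge is meant the IAO charge. The labelled atoms are the ring carbons C1, C2, C3, C6 and C9 and the ester carbon C7, and at them C7-C3 forms, C7-C9 breaks, C9-C2 and C1-C6 rise to double bonds, and C3-C1 and C6-C2 drop to single bonds. Signs aside, the labelled atoms bear about as much charge at the transition state as at the reactant end of the path. Take 100 steps computed alike whose labelled atoms bear about as much charge, signs aside, at the transition state: acetonitrile in the conductor-like model lowers the barrier in 46 of them, leaves it about the same in 36 and raises it in 18; this step is among the 36 with about the same barrier; in SMD acetonitrile leaves this step's barrier about the same.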